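Faced with `Fc1cc(F)cc(-c2cc[n:1][c:6]([N:9]=[N+:3]=[N-:7])c2)c1>>Fc1cc(F)cc(-c2cc[n:1]3[n:7][n:3][n:9][c:6]3c2)c1`, the forecaster pictured the end nitrogen N7 of the azide swinging onto the ring nitrogen N1. The step drawn here, read from left to right, is an azide-tetrazole ring closure.

The drawing fixes the atoms involved. N1 and C6 are neighbours in the six-membered pyridine ring, C6 carries the azide through N9, and the azide chain runs from N9 through N3 to N7. The difluorophenyl group stands on a ring carbon that lies outside the new ring. The bond drawn as forming is N1-N7, and it closes a five-membered ring of N1, N7, N3, N9 and C6 that shares N1 and C6 with the pyridine ring.

The forecaster reasoned that N1 would have to donate its lone pair into N7, which should be electrophilic because of the positive charge on N3. It thought that the difluorophenyl group would lower the electron density on N1 slightly, which should raise the barrier a little. The forecaster also reasoned that the azide would have to bend from linear toward the angle of the ring, and that this bending would cost energy. The forecaster inferred a figure for the barrier from these considerations. The forming N1-N7 bond was expected to be considerably longer at the transition state than in the product, yet short enough for orbital overlap. The forecaster judged that the transition state would be central, since the azide should already be substantially bent there.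

Now for the calculation, and what follows is electronic energy at M06-2X/def2-TZVP on geometries from B3LYP-D3(BJ)/def2-SVP in the gas phase wherever nothing else is named, with each barrier counted from the minimum at the reactant end of the path. The path has a single stage. Along that path the calculation gives a barrier in electronic energy above the minimum at the reactant end of the path at M06-2X/def2-TZVP//B3LYP-D3(BJ)/def2-SVP in the gas phase that comes to 23.8 kcal/mol. The blind forecast of 25.0 kcal/mol for the barrier in electronic energy above the minimum at the reactant end of the path at M06-2X/def2-TZVP//B3LYP-D3(BJ)/def2-SVP in the gas phase came out 1.2 kcal/mol too high, which counts as a hit. The step as a whole comes with a -1.5 kcal/mol reaction energy in electronic energy between the minima at the two ends of the path at M06-2X/def2-TZVP//B3LYP-D3(BJ)/def2-SVP in the gas phase.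

The geometry of the saddle point comes next, and the optimised structure has an N1-N7 distance of 1.97 Å at the transition state. The forecast of 2.00 Å for N1-N7 came out 0.03 Å too long, which counts as a hit. The closed ring has an N1-N7 distance of 1.35 Å at the product end of the path.

For the electronic picture of the same contact, charges are IAO charges and bond orders are Wiberg bond orders in the IAO basis, at B3LYP-D3(BJ)/def2-SVP. The two atoms that meet enter the step as N1 with a charge of -0.31 e at the reactant end of the path and N7 with a charge of -0.13 e. The transition state carries N1 with a charge of -0.18 e at the transition state and N7 with a charge of -0.07 e. Across the new contact this structure has a bond order of 0.45 for N1-N7. Along the azide chain it has a bond order of 1.18 for C6-N9 and a bond order of 2.09 for N3-N7. N1-N7 has made 37% of its change in bond order. On the character of the transition state, the blind forecast that the transition state would be central does not hold: this is an early transition state.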